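`C([CH:1]=[O:7])[CH2:4][NH2:5]`

Both reactions share one chain and one event. A chain of three carbons carries an aldehyde group at C1 and the nitrogen N5 at C4, and H4 passes from C4 to C1 and H5 passes from N5 to O7 in the same step. Drawn out bond by bond, C1-H4 and O7-H5 form, C4-H4 and N5-H5 break, C4-N5 rises to a double bond and C1-O7 drops to a single bond. At the transition state the reacting atoms C1, H4, C4, N5, H5 and O7 form a ring of six atoms. The change lies at C4: `[NH2:5][CH2:4]C[CH:1]=[O:7]`, the hydrogen member, has a hydrogen there beside H4, and `N[CH:4]([NH2:5])C[CH:1]=[O:7]`, the amino member, has an amino group in that position. The varied group sits directly on a reacting atom: this carbon gives up H4 and ends doubly bonded to N5. How high is the barrier in each member? Do the bonds at C4 respond to the group, or the bonds at C1 and O7? Where does each reaction end?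

The energies come first. Barriers are counted from the minimum at the reactant end of the path; unless something else is named they are given in electronic energy, in the gas phase, at ωB97M-V/def2-TZVP//B3LYP-D3(BJ)/def2-SVP. In the calculation, from the hydrogen member to the amino member the barrier in electronic energy above the minimum at the reactant end of the path at ωB97M-V/def2-TZVP//B3LYP-D3(BJ)/def2-SVP in the gas phase goes down by 7.0 kcal/mol, from 58.1 kcal/mol to 51.1 kcal/mol. The two transition states are compared by their bond lengths and by the change in bond order; the bond orders are of Wiberg's kind, in the IAO basis, at B3LYP-D3(BJ)/def2-SVP. The transition state is early in both members. The group stands on C4. What happens to C4-H4 and N5-H5, the bonds at that atom and its nitrogen? The two members are about the same in the C4-H4 distance, the N5-H5 distance, the share of its change in bond order that O7-H5 has made, the share of its change in bond order that C4-H4 has made and the share of its change in bond order that N5-H5 has made, all at the transition state. H4 ends on C1. The next bond to ask about is C1-H4. C1-H4 at the transition state of the amino member, 1.49 Å, is longer than that bond at the transition state of the hydrogen member, 1.35 Å, and the share of its change in bond order that C1-H4 has made at the transition state of the hydrogen member, 59%, is larger than that at the transition state of the amino member, 49%. How do the bonds rank inside each member? C4-H4 is further along than N5-H5 at the transition state of the hydrogen member, and at the transition state of the hydrogen member, C1-H4 is further along than N5-H5. At the transition state of the hydrogen member, N5-H5 and O7-H5 are about equally far along. Turning to the amino member, C4-H4 is further along than N5-H5 at the transition state of the amino member, and C1-H4 is further along than N5-H5 at the transition state of the amino member. At the transition state of the amino member, N5-H5 and O7-H5 are about equally far along.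

Both products carry a double bond between C4 and N5 and a hydroxyl group on C1. Where does each step end? The reaction energy in electronic energy between the minima at the two ends of the path at ωB97M-V/def2-TZVP//B3LYP-D3(BJ)/def2-SVP in the gas phase for the amino member, -6.7 kcal/mol, is lower than that for the hydrogen member, 4.7 kcal/mol. One forming bond remains: O7-H5, the new bond that takes up H5 from N5. O7-H5 at the transition state of the amino member, 1.86 Å, is longer than that bond at the transition state of the hydrogen member, 1.77 Å. How does the barrier go with the O7-H5 distance in this pair? In this pair the lower barrier in electronic energy above the minimum at the reactant end of the path at ωB97M-V/def2-TZVP//B3LYP-D3(BJ)/def2-SVP in the gas phase goes with the longer O7-H5 distance at the transition state.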